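`C[O:1][C@@:3]1(CC2CCCC2)[N:8]=[N:4]1`

What happens in this reaction, bond by bond, and what barrier does it carry?

Look at the groups around C3 in the drawing: `C[O:1][C@@:3]1(CC2CCCC2)[N:8]=[N:4]1>>C[O:1][C:3]CC1CCCC1.[N:8]#[N:4]`. The step drawn here, read from left to right, is a loss of dinitrogen from a diazirine to a carbene.

Begin at C3, the carbon at the centre of the change. On the left it holds four bonds: one to O1, one to a methylene carbon, and one to each of the nitrogen atoms N8 and N4. O1 bears a methyl group, and so a methoxy group stands on C3. The methylene carbon links C3 to a cyclopentane ring, a ring of five carbons that bears no further substituent. No bond in the methyl group, in the methylene group or in the cyclopentane ring changes in this step.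

C3, N8 and N4 make up a second ring, of three atoms. N8 and N4 are joined to each other by a double bond, and each has one further bond, to C3. Neither nitrogen bears a hydrogen or any other group.

Now the changes. Two bonds break: C3-N8 breaks, and C3-N4 breaks. N8-N4 is drawn double on the left and triple on the right. O1 and C3 are joined by a single line on both sides of the drawing. One molecule stands on the left and two stand on the right. On the right, N8 and N4 form a free molecule of dinitrogen, and C3 bears two groups, the methoxy group and the methylene carbon, with no bond to nitrogen.

B3LYP-D3(BJ)/def2-SVP, gas phase, for energies, geometries and harmonic frequencies alike; in this class one molecule passes through the saddle point, and both barriers count from the reactant at its lowest located minimum. The energy that vibrations keep at absolute zero, the zero-point energy, differs between starting point and saddle point: that difference is added. 28.1 kcal/mol in electronic energy, 26.4 kcal/mol with zero-point energy: a correction of -1.7 kcal/mol. Four in five of 53 counted reactions of the class show a correction from -2.4 kcal/mol to -1.7 kcal/mol, median -2.0 kcal/mol. Among these reactions a correction of -2.0 kcal/mol brought the electronic barrier to the one with zero-point energy, within a margin of 0.4 kcal/mol, in at least four cases in five. Here: 28.1 kcal/mol less 2.0 kcal/mol leaves 26.1 kcal/mol, against 26.4 kcal/mol computed: 0.3 kcal/mol apart, inside the margin.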